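Bonds to make and break, with their atom labels, straight off the drawn step: `CC(=O)OC[C:3](=[CH2:5])[N-:4][N+:8]#[C:2]C>>CC(=O)OC[C:3]1=[N:4][N:8]=[C:2](C)[CH2:5]1`. The step drawn here, read from left to right, is a 1,5-electrocyclisation of an N-vinyl nitrile imine.

Start with the reactant, `[CH2:5]=[C:3](COC(C)=O)[N-:4][N+:8]#[C:2]C`. Five atoms make up its reacting chain, in the order C5, C3, N4, N8, C2. C5 is a methylene end, joined by a double bond to C3. C3 carries one substituent outside the chain: a methylene group bound to the single-bonded oxygen of an acetate ester. N4 holds a formal negative charge and no hydrogen, and it has single bonds to C3 and to N8. N8 holds a formal positive charge and a triple bond to C2. C2 is the other end of the chain and carries a methyl group.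

Now the bonds. C2-C5 forms, and it is the one new bond; it joins the two ends of the chain, so a ring closes. No bond in the chain breaks outright. C3-C5 drops to a single bond. N4-C3 rises to a double bond. C2-N8 drops to a double bond. As drawn, the link between N4 and N8 is a single bond on both sides of the arrow. Nothing leaves: the same atoms stand on both sides, and the ester group and the methyl group are untouched.

The product, `CC(=O)OC[C:3]1=[N:4][N:8]=[C:2](C)[CH2:5]1`, is a five-membered ring of C3, N4, N8, C2 and C5, drawn with no formal charges. C2 now bears three neighbours: its methyl group, N8 and C5. C5 is now a ring methylene between C2 and C3, and C3 bears the ester arm as a ring substituent.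

B3LYP-D3(BJ)/def2-SVP for energies, geometries and harmonic frequencies alike, an ideal gas at 298.15 K and 1 atm; in this class one molecule passes through the saddle point, and barriers count from the reactant at its lowest located minimum. A Gibbs free energy of activation adds to the electronic barrier the changes in zero-point energy, thermal enthalpy and, times minus the temperature, entropy. The barrier goes from 18.8 kcal/mol in electronic energy to 17.9 kcal/mol in free energy: by -0.9 kcal/mol. 99 reactions of the class are counted: their median correction is +0.7 kcal/mol, and four of five run from -0.1 kcal/mol to +1.2 kcal/mol; here it lies under that range. Among these reactions a correction of +0.7 kcal/mol brought the electronic barrier to the one in free energy, within a margin of 0.8 kcal/mol, in at least four cases in five. Here: 18.8 kcal/mol plus 0.7 kcal/mol makes 19.5 kcal/mol, against 17.9 kcal/mol computed: 1.6 kcal/mol apart, outside the margin.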